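The bonds to be made and broken can be read from this drawing, with each reacting atom labelled: `CS(=O)(=O)[N:6]=[N+:3]=[N-:4].Brc1ccc([C:5]#[CH:9])cc1>>CS(=O)(=O)[n:6]1[n:3][n:4][cH:9][c:5]1-c1ccc(Br)cc1`. As drawn, from left to right, this step is a 1,3-dipolar cycloaddition of an azide to an alkyne. On the left stands methanesulfonyl azide. Its sulfur carries a methyl group and two oxygens, and its azide chain runs N6, N3, N4, with N6 bonded to the sulfur. N3 is drawn with a formal plus charge and N4 with a formal minus charge. The partner is para-bromophenylacetylene, a benzene ring with a bromine and the alkyne on opposite positions. C5 is the alkyne carbon attached to that ring, and C9 is the alkyne carbon that bears the hydrogen. On the right stands one molecule, a triazole with a ring of five atoms: three nitrogens and two carbons. Two bonds are new there. N6-C5 forms between the nitrogen bearing the sulfonyl group and the carbon bearing the bromophenyl group. N4-C9 forms between the negatively charged end of the azide and the hydrogen-bearing alkyne carbon. The sulfonyl group and the bromophenyl group now stand on neighbouring ring atoms. No bond breaks outright. With the ring written in alternating single and double bonds, N6-N3 drops to a single bond from the double bond of the azide, and C5-C9 is a double bond where the alkyne has a triple bond. The two formal charges of the azide are gone in the product. The two reaction energies told here are taken between the separate, relaxed molecules of the two sides, as the product side's energy less the reactant side's; the level is B3LYP-D3(BJ)/def2-SVP in the gas phase, for geometries and harmonic frequencies too; in this class two molecules become one. This step has an electronic reaction energy of -66.9 kcal/mol; with zero-point energy it stands at -62.4 kcal/mol: a correction of +4.5 kcal/mol. Zero-point energy is what vibrations hold even at absolute zero; two molecules end as one, so free motion has turned into further vibrations, and the product side holds more zero-point energy. Leaving the class aside and counting all 22,029 computed steps in which two molecules become one, none larger than 28 non-hydrogen atoms, the correction has a median of +4.5 kcal/mol, and four in five lie between +3.4 kcal/mol and +5.6 kcal/mol; so a step of no known class is estimated by its electronic reaction energy plus 4.5 kcal/mol, with 1.1 kcal/mol as the margin. That count is mostly of cycloadditions, though, and a whole class of any kind can lie outside its margin. In this class by itself 427 steps are counted: a median correction of +4.9 kcal/mol, with four in five from +4.3 kcal/mol to +5.3 kcal/mol; the step told here stands inside that range. On a further step of the class the estimate of the reaction energy with zero-point energy is its electronic reaction energy plus 4.9 kcal/mol, give or take 0.6 kcal/mol, as far as that range reaches from the median; it is the correction's spread that the margin measures: how accurate the reaction energy is at this level is another matter. For this step the coarser estimate, -62.4 kcal/mol, meets the computed value to the tenth. By the class's median, -66.9 kcal/mol plus 4.9 kcal/mol, the estimate for this step is -62.0 kcal/mol: a gap of 0.4 kcal/mol to the computed -62.4 kcal/mol, inside the class's margin of 0.6 kcal/mol; the nearer estimate is the coarser one. This step's electronic reaction energy is better taken from ωB97M-V/def2-TZVP, which on the same geometries gives -63.4 kcal/mol.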